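Look at the reacting atoms in `C[N-:9][N+:8]#[C:6]C(F)(F)F.C1CC1[CH:1]=[CH2:2]>>C[N:9]1[N:8]=[C:6](C(F)(F)F)[C@@H:1](C2CC2)[CH2:2]1` and ask which groups sit on them. The step drawn here, read from left to right, is a 1,3-dipolar cycloaddition of a nitrile imine to an alkene. What do you find on the nitrile imine, `C[N-:9][N+:8]#[C:6]C(F)(F)F`? C6 carries a trifluoromethyl group, N9 carries a methyl group, and N8 stands between them. C6 is triply bonded to N8, which bears the formal plus charge, while N9, singly bonded to N8, bears the formal minus charge. And the alkene, `C1CC1[CH:1]=[CH2:2]`? C1 holds one hydrogen and a cyclopropyl group, and C2 is a methylene end. Which bonds must change? C6-C1 forms, and N9-C2 forms. C6-N8 drops to a double bond, and C1-C2 drops to a single bond. Which end meets which? As drawn, the carbon bearing the trifluoromethyl group joins the carbon bearing the cyclopropyl group, and the nitrogen bearing the methyl group joins the methylene end. In the product, `C[N:9]1[N:8]=[C:6](C(F)(F)F)[C@@H:1](C2CC2)[CH2:2]1`, both formal charges are gone, and C1 is a stereocentre with one configuration drawn. As its zero a barrier has the separated molecules; nothing was optimised in a solvent model: the gas-phase geometries are kept, and the energy in such a model is computed on them as they are; every barrier here is an electronic energy at B3LYP-D3(BJ)/def2-SVP. The barrier of this step is 2.6 kcal/mol in the gas phase, 3.8 kcal/mol in a conductor-like polarizable continuum model of toluene; that makes a shift of +1.2 kcal/mol. Taking the 217 counted steps of the class together, the same change of medium shifts the barrier by +1.2 kcal/mol in the median, and by +0.8 kcal/mol to +1.7 kcal/mol in eight of ten; this step is one of the counted; it lies within that span. When a further step of the class is taken up, add 1.2 kcal/mol to its barrier in the gas phase to estimate the one in the conductor-like model of toluene, plus or minus 0.5 kcal/mol (so far does the span reach from its median); that margin is on the change of medium alone. For the step at hand, 2.6 kcal/mol plus 1.2 kcal/mol gives 3.8 kcal/mol, the very value computed in the conductor-like model of toluene, to the tenth; the barrier in the gas phase, left as it is, lies 1.2 kcal/mol from the value computed in the conductor-like model of toluene.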